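How high is the barrier when this cobalt hydride hands its hydrogen to the alkene it holds side-on? We turn to the drawing: `[CoH:4]<-1(<-[C-:6]#[O+])(<-[C-]#[O+])(<-[CH:5](=[CH2:3]1)C[C@@H]1[C@@H](n2c(=O)[nH]c(=O)cc2)O[C@H](CO)C1)<-[P:2](c1ccccc1)(c1ccccc1)c1ccccc1>>[Co:4]([C@@H:5]([CH3:3])C[C@H]1C[C@@H](CO)O[C@@H]1n1c([nH]c(cc1)=O)=O)(<-[C-:6]#[O+])(<-[C-]#[O+])<-[P:2](c1ccccc1)(c1ccccc1)c1ccccc1`. What happens here is a hydride shift from cobalt to the end carbon of a bound alkene. On the whiteboard we mark H4 on Co4 and the side-on alkene C5-C3. We follow C5 through a methylene to the arm, a tetrahydrofuran ring bearing a hydroxymethyl group and a uracil. At the start Co4 carries triphenylphosphine and two carbon monoxide ligands. The origin of both geometries and energies is OrbMol v2, which is a neural network potential; OrbMol v2 was fitted to ωB97M-V/def2-TZVPD, and a small network trained at this level on like steps corrected geometries and energies alike. All three points were calculated as singlets.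

The forecaster had the structures, the type of step, the method and a remark on the start, and no number. The forecaster counted five ligands on the metal and reasoned that the alkene, out of line with the bond from Co4 to H4, first had to turn about its bond to the metal. It judged that much of the barrier lay in bringing C3, C5, Co4 and H4 into one plane, at the cost of back-donation from the metal to the alkene. It reasoned that the insertion itself stayed modest, as the bond from metal to hydride is weak and the carbonyls leave the metal electron-poor. It expected the branched alkyl, a secondary carbon with the large arm set on the metal beside the phenyl rings, to raise both the saddle and the product. It judged the exchange of bonds nearly balanced, the lost side-on hold partly repaid by the new bond to hydrogen and a weak agostic contact, with crowding tipping the step slightly uphill. For the saddle it pictured a tight, hydride-bridged arrangement, with the bond from metal to hydride stretched only a little and the new bond long but clearly forming.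

Now we put the calculation on the board, energies first. The measure is gas-phase electronic energy, from the starting minimum. We find a barrier of 14.8 kcal/mol. One initial conformer lies behind the barrier. The guess for the barrier, 12.0 kcal/mol, turned out 2.8 kcal/mol too low. The second minimum sits 3.8 kcal/mol above the first, which leaves 11.0 kcal/mol for the reverse step. The guess of 3.0 kcal/mol for the end minus the start lay 0.8 kcal/mol too low.

Next we follow the moving hydrogen. C3-H4 forms, and Co4-H4 and Co4-C3 pass into an agostic contact. C3-H4 moves from 1.64 Å at the transition state to 1.16 Å in the product form, and for C3-H4 in the transition structure the guess came to 1.62 Å, 0.02 Å too short. Co4-H4 is 1.47 Å in the reactant form, 1.49 Å in the transition state and 1.76 Å in the product form, and for Co4-H4 in the transition structure the guess stood at 1.54 Å, 0.05 Å too long. Co4-C3 runs from 2.05 Å through 2.09 Å in the transition structure to 2.21 Å. The angle Co4-H4-C3 is 84° in the transition structure.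

We then read the bonds around that hydrogen. In the reactant form C5-C3 is 1.40 Å, at the saddle point 1.41 Å, in the product form 1.50 Å, and Co4-C5 passes from 2.05 Å at the saddle to 1.96 Å in the product form. In the reactant form Co4-C6 is 1.81 Å, at the transition state 1.78 Å, in the product form 1.76 Å.

Last, we sketch the shape at each point. At the start the alkene lies across the line from Co4 to H4, and at the transition state it is still partly turned. At the start P2 stands beside H4 on Co4, and at the end it still stands beside H4. At the end H4 and C3 are held by Co4 in an agostic contact, which the drawing leaves out. Forms with the ligands rearranged were not computed, and no other reactive group of the molecule was examined. Zero-point energy is missing from the electronic energies, and a hydrogen moves in this step. The drawing fixed which carbon ends on cobalt, and the calculation did not choose it.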